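The forecaster could see the two drawn structures, the bonds that change, the level of theory and the medium; it could see no energy, no distance and no bond order from the calculation. The reactant `C[c:9]1[n:7][nH][c:4](C)[c:1]1O` is a five-membered ring with two adjacent nitrogen atoms, methyl groups on C4 and C9 and a hydroxyl group on C1. In the product `C[C:9]1=[C:1](O)[C:4]2(C)N[N:7]12` the bond C4-N7 forms across that ring. The five-membered ring is thereby divided into a four-membered ring and a three-membered ring that share the new bond. The three-membered ring holds C4, N7 and the nitrogen that carries hydrogen. No bond is broken as drawn.

The forecaster reasoned that the ring closure would destroy the cyclic delocalisation of the reactant and would put two small fused rings in its place. It reasoned that the product should therefore lie high above the reactant, and that the barrier should be very large as well. The methyl groups and the hydroxyl group were expected to matter little for this cost. The forecaster argued that a product so high in energy should give a late transition state. It expected N7 to have moved well toward C4 at that point, with the forming bond still longer than the single bond of the bicyclic product.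

The geometry comes first. The calculation gives a C4-N7 distance of 1.93 Å at the transition state, and the path then ends with a C4-N7 distance of 1.46 Å at the product end of the path. According to the calculation, the path has a single stage. How far the electrons have moved is a separate question; bond orders are Wiberg bond orders in the IAO basis and charges are IAO charges, at B3LYP-D3(BJ)/def2-SVP. At the saddle point the calculation finds a C4-N7 bond order of 0.44 at the transition state, and C4-N7 stands at 36% of its change in bond order. The other ring bonds show a C1-C4 bond order of 0.96, a C1-C9 bond order of 1.60 and a C9-N7 bond order of 1.13. The charges on the two atoms that join can be followed along the path. The calculation starts from C4 with a charge of 0.02 e at the reactant end of the path and N7 with a charge of -0.26 e. It arrives at C4 with a charge of 0.30 e at the transition state and N7 with a charge of -0.40 e.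

Now the energies: energies are given in electronic energy at M06-2X/def2-TZVP//B3LYP-D3(BJ)/def2-SVP in the gas phase, unless something else is named, and a barrier is counted from the minimum at the reactant end of the path. For the two ends of the path the calculation gives a reaction energy of 72.3 kcal/mol in electronic energy between the minima at the two ends of the path at M06-2X/def2-TZVP//B3LYP-D3(BJ)/def2-SVP in the gas phase. For the climb to the saddle point it gives a barrier of 106.6 kcal/mol in electronic energy above the minimum at the reactant end of the path at M06-2X/def2-TZVP//B3LYP-D3(BJ)/def2-SVP in the gas phase.

The guesses can now be taken one by one. On the length of the forming bond, the blind forecast of 1.95 Å for C4-N7 at the transition state came out 0.02 Å too long, which counts as a hit. On the place of the saddle point along the path, the blind forecast that the transition state would be late does not hold: the transition state is early. On the height of the climb, the blind forecast of 72.0 kcal/mol for the barrier in electronic energy above the minimum at the reactant end of the path at M06-2X/def2-TZVP//B3LYP-D3(BJ)/def2-SVP in the gas phase came out 34.6 kcal/mol too low.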